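Which groups sit at the reacting atoms of `C[C:7]#[C:1][C@@H:9](C(F)F)[O:4][S:6]C>>C[C:7](=[C:1]=[CH:9]C(F)F)[S@@:6](C)=[O:4]`? A methyl group stands on C7, at one end of the carbon-carbon triple bond. C1, at its other end, is joined to C9, which bears one hydrogen, a difluoromethyl group and O4. S6 links O4 to another methyl group.

As drawn, from left to right, this step is a [2,3]-sigmatropic rearrangement of a propargylic sulfenate to an allenyl sulfoxide.

What is each molecule? The left side is an open chain in which O4 has single bonds to C9 and to S6, the sulfur has two neighbours, and C9 is drawn as a stereocentre. The right side is a sulfoxide on an allene: C1 is the central carbon of the two cumulated double bonds, and C9 now carries only its hydrogen and the difluoromethyl group. S6 has three neighbours, C7, O4 and its methyl group, and the stereocentre is drawn at S6.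

Which bonds are new, and which are gone? C7-S6 forms and C9-O4 breaks. C1-C9 rises to a double bond, O4-S6 rises to a double bond, and C7-C1, triple on the left, is double on the right. The new bond joins the ends of the chain C7, C1, C9, O4, S6, and at the transition state the reacting atoms form a ring of five atoms.

One set of geometries, optimised at B3LYP-D3(BJ)/def2-SVP, serves both levels; the energies are electronic, in the gas phase; each reaction energy is taken between the reactant and the product, each at its lowest located minimum. The reaction energy of this step is 6.9 kcal/mol at B3LYP-D3(BJ)/def2-SVP, -6.1 kcal/mol at B3LYP-D3(BJ)/def2-TZVP, a shift of -13.0 kcal/mol; so the reaction energy changes sign with the level. Within the class, over 138 counted steps, the shift has a median of -11.8 kcal/mol, eight of ten from -13.0 kcal/mol to -11.2 kcal/mol; among those counted, this step lies at the lower end of that span. With a further step of this class in hand, the reaction energy at B3LYP-D3(BJ)/def2-TZVP is estimated as the one at B3LYP-D3(BJ)/def2-SVP less 11.8 kcal/mol, with a margin of 1.2 kcal/mol, that span's farthest reach from its median; the margin is on the shift between the two levels alone, not on how accurate either level is. Applied to this step, the rule turns 6.9 kcal/mol into -4.9 kcal/mol (less 11.8 kcal/mol); the value computed at B3LYP-D3(BJ)/def2-TZVP is -6.1 kcal/mol, a gap of 1.2 kcal/mol, inside the margin; the rule aside, 13.0 kcal/mol separates the value at B3LYP-D3(BJ)/def2-SVP from the value at B3LYP-D3(BJ)/def2-TZVP.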